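The groups next to the rhodium come first, and this drawing carries them all: `[Rh+2:2]<-1<-2<-3<-4(<-[c]5([c]4(C)[c]3(C)[c-]2(C)[c]15C)C)(<-[n:4]1c(cc(-c2ccc(cc2)OCC)[nH]c1=O)-c1c(O)ccc[cH:1]1)[O:5]C(C)=[O:3]>>[Rh+2:2]<-1<-2<-3<-4<-5(<-[O:5]=C([OH:3])C)([c:1]6cccc(c6-c6cc([nH]c([n:4]56)=O)-c5ccc(cc5)OCC)O)<-[c]5(C)[c]4(C)[c]1(C)[c-]2(C)[c]53C`

The ligands on Rh2 at the start include pentamethylcyclopentadienyl and acetate. N4 of the pyrimidinone ring also sits on the metal, and the aryl ring attached beside it holds C1 with its H1, with a hydroxyl on the other ortho carbon. The acetate sits through O5, and O3 is its carbonyl oxygen. The step is a carbon-hydrogen cleavage at rhodium in which a bound carboxylate takes the hydrogen. As drawn, Rh2-C1 and H1-O3 form, and C1-H1 breaks. The neural network potential OrbMol v2 produced both energies and geometries. The whole bears one positive charge overall, with no counterion. The start is the form with one arm of the carboxylate free, and the cost of reaching it from the chelate is not counted.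

A forecaster was given the drawing, the type of step and a note on the start, and no number. The forecaster took the metal for a cationic centre, rich in electrons yet still electrophilic, with the methylated ring donating strongly and crowding it while the charge kept it able to attract the aryl carbon. N4 was read as the anchor that held the substrate and placed C1 for a metallacycle. With the acetate held through O5, O3 looked free to swing over and take H1 in a classic concerted step, with the metal-carbon bond already well developed at the transition state and the proton about midway between C1 and O3. The forecaster put the cost on turning the aryl ring toward the plane of the heterocycle, on crowding from the carbonyl beside N4, and on losing any hydrogen bonding or stacking that steadied the start. The phenol hydroxyl was judged a bystander, adding slight strain against the ring hydrogen of the heterocycle and little donation at C1. All this pointed to a middling barrier and a step slightly uphill, with a strong metal-aryl bond paying for the lost carbon-hydrogen bond and the weaker hold on acetic acid through its carbonyl oxygen.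

Now for what the calculation found. OrbMol v2 imitates ωB97M-V/def2-TZVPD; a small network trained at this level on like steps corrected the electronic energies. Electronic energies hold no zero-point energy, while a hydrogen moves in this step. Counting starts at the first minimum, in gas-phase electronic energy. The path climbs to a saddle point 7.6 kcal/mol above the start. A single starting conformer lies behind the barrier. The forecast of 16.0 kcal/mol for the barrier was 8.4 kcal/mol too high. Counted from the start, the final form is 9.3 kcal/mol lower. The guess for end minus start, 2.0 kcal/mol, proved 11.3 kcal/mol too high. The final form then faces an activation barrier of 16.9 kcal/mol for the way back.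

The geometry comes next, starting with the new bond to the metal. Rh2-C1 is 2.74 Å in the starting form, 2.23 Å at the top of the barrier and 2.04 Å in the final form. The guess of 2.19 Å for Rh2-C1 in the transition state ended up 0.04 Å too short. Then follow the hydrogen as it leaves carbon. In the starting form C1-H1 is 1.09 Å, at the top of the barrier 1.34 Å. The guess for C1-H1 at the saddle, 1.36 Å, ended up 0.02 Å too long. H1-O3 runs from 1.33 Å at the top of the barrier to 0.98 Å in the final form. The two contacts already on the metal can be read the same way. Rh2-O5 moves from 2.04 Å in the starting form to 2.10 Å at the top of the barrier and to 2.18 Å in the final form. Rh2-N4 reads 2.09 Å at the top of the barrier, against 2.11 Å in the starting form and 2.07 Å in the final form. The angles finish the picture. The angle C1-H1-O3 measures 162° at the top of the barrier. The angle N4-Rh2-C1 is 76° at the top of the barrier and 78° in the final form. The angle O5-Rh2-C1 is 102° at the top of the barrier.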